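To the forecaster, the step was a four-centre rearrangement in which a methyl group would migrate from one nitrogen to another. The forecaster reasoned that a ring of four heavy atoms should be tight and should give poor orbital overlap for a migrating methyl carbon. It reasoned that this carbon would have to keep partial bonds to two nitrogens at once. The forecaster argued that an alkyl group, unlike a hydrogen atom, would have no spherical orbital to bridge the gap, so the barrier should be high. The forecaster thought that the second methyl group on the amine nitrogen would stabilise developing iminium-like character, and it thought that the nitroso nitrogen could accept the incoming methyl. The forecaster judged that the overall energy change should be near zero or mildly positive, since two single bonds between carbon and nitrogen would be traded for one single bond and one pi bond. The forecaster concluded that the transition state should therefore be central. It expected both breaking bonds to be stretched by a similar amount, and it expected the bond next to the nitroso group to be the slightly shorter of the two. The forecaster reasoned that this bond would begin weaker and would need less stretching before the imine pi bond begins to form.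

The structures themselves set the frame. The reactant is `C[N:6]([CH3:1])[CH2:7][N:9]=O`, in which N6 bears two methyl groups and the methylene carbon C7, and C7 bears the nitroso nitrogen N9. The products are `C[N:6]=[CH2:7]` and `O=[N:9][CH3:1]`. Between reactant and products C1-N9 forms, C1-N6 breaks and C7-N9 breaks. The four atoms C1, N6, C7 and N9 make up the ring of the transition state.

For the geometry of that ring the calculation gives lengths of 2.06 Å for C1-N9 and 2.20 Å for C1-N6 and 1.59 Å for C7-N9 at the transition state. The bond orders need a definition: charges are IAO charges and bond orders are Wiberg bond orders in the IAO basis, at B3LYP-D3(BJ)/def2-SVP on the data set's geometries. Around the methyl carbon the calculation gives a bond order of 0.43 for C1-N9 at the transition state and a bond order of 0.40 for C1-N6. On the methylene side it gives a bond order of 0.79 for C7-N9 and a bond order of 1.16 for C7-N6. On the two breaking bonds: at the transition state, C1-N6 is further along than C7-N9. As shares of the change: C1-N6 stands at 60% of its change in bond order at the transition state, and C7-N9 stands at 18% of its change in bond order. For the new bond, C1-N9 stands at 42% of its change in bond order. Over the ring as a whole, on average the three forming and breaking bonds stand at 40% of their change in bond order.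

The energies need a convention: unless something else is named, an energy here is an electronic energy at B3LYP-D3/TZVP in the gas phase, and a barrier is counted from the reactant as the data set optimised it on its own. The energies are the RGD1 data set's own, at B3LYP-D3/TZVP; the set assigned the saddle point to this reaction with a trained classifier and reports no path followed from it at a DFT level; bond orders and charges are ours, at B3LYP-D3(BJ)/def2-SVP on the data set's geometries. The calculation gives a barrier in electronic energy at B3LYP-D3/TZVP in the gas phase (above the reactant as the data set optimised it on its own) that comes to 63.6 kcal/mol. Between the two sides it gives a 13.8 kcal/mol reaction energy in electronic energy at B3LYP-D3/TZVP in the gas phase (between the molecules of the two sides, each as the data set optimised it on its own). For the way back it gives a 49.7 kcal/mol reverse barrier in electronic energy at B3LYP-D3/TZVP in the gas phase (above the separate products, each as the data set optimised it on its own).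

The verdicts come item by item. On the height of the barrier: the blind forecast of 52.0 kcal/mol for the barrier in electronic energy at B3LYP-D3/TZVP in the gas phase (above the reactant as the data set optimised it on its own) was 11.6 kcal/mol too low. On the position of the transition state: the blind forecast that the transition state would be central holds: this is a central transition state. On the bond between the methyl carbon and the amine nitrogen: the blind forecast of 2.05 Å for C1-N6 at the transition state was 0.15 Å too short, which counts as a hit. On the bond between the methylene carbon and the nitroso nitrogen: the forecast of 1.95 Å for C7-N9 was 0.36 Å too long.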